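Look at what is drawn before you think about energies. One molecule, `C=C/[CH:7]=[N+:1](/[CH2-:8])C`, is common to both reactions, and its two reacting ends are C7, which carries a vinyl group, and C8, a bare methylene end. Between them sits N1 with its methyl group. The other molecule is a terminal alkyne: `C#COC` in the methoxy member and `C#Cc1cccnc1` in the 3-pyridyl member. Here is the methoxy member with its labels: `C=C/[CH:7]=[N+:1](\C)[CH2-:8].CO[C:2]#[CH:5]>>C=C[C@H:7]1[N:1](C)[CH2:8][CH:5]=[C:2]1OC`. And here is the 3-pyridyl member: `C=C/[CH:7]=[N+:1](\C)[CH2-:8].c1cncc([C:2]#[CH:5])c1>>C=C[C@H:7]1[N:1](C)[CH2:8][CH:5]=[C:2]1c1cccnc1`. Two bonds form, C7-C2 and C8-C5, and a ring of five atoms closes. Where does the varied group sit? Directly on C2, an atom that takes on a new bond, while C5 carries only hydrogen.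

What would you forecast from the structures alone? The forecaster reasoned that the barrier would depend mainly on how low the empty orbital of the alkyne lay. It expected the 3-pyridyl group to lower that orbital through its ring nitrogen. It expected the methoxy group to raise that orbital and make the alkyne a poorer partner. The forecaster concluded that the 3-pyridyl member would have the lower barrier, and it guessed a size for the gap.

Energies are given in electronic energy at ωB97M-V/def2-TZVP//B3LYP-D3(BJ)/def2-SVP in the gas phase and a barrier is counted from the separated molecules, unless something else is named. The blind forecast that the 3-pyridyl member would have the lower barrier holds: the barrier in electronic energy above the separated molecules at ωB97M-V/def2-TZVP//B3LYP-D3(BJ)/def2-SVP in the gas phase for the 3-pyridyl member, -1.9 kcal/mol, is lower than that for the methoxy member, 0.6 kcal/mol. As for the size of the gap, the blind forecast of 4.0 kcal/mol for the gap by which the 3-pyridyl member would lie below the other, both barriers taken in electronic energy above the separated molecules at ωB97M-V/def2-TZVP//B3LYP-D3(BJ)/def2-SVP in the gas phase, came out 1.5 kcal/mol too large, which counts as a hit. Across the pair, the barrier in electronic energy above the separated molecules at ωB97M-V/def2-TZVP//B3LYP-D3(BJ)/def2-SVP in the gas phase of the 3-pyridyl member lies 2.5 kcal/mol below that of the methoxy member.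

As you turn to the transition states, note that by bond order is meant the Wiberg bond order in the IAO basis, at B3LYP-D3(BJ)/def2-SVP. The transition state is early in both members. How far have the new bonds come? The mean share of their change in bond order that the two forming bonds have made at the transition state of the methoxy member, 17%, and that at the transition state of the 3-pyridyl member, 13%, are about the same.

Now take the bonds one at a time. Start with C7-C2, the new bond at the carbon that holds the varied group. C7-C2 at the transition state of the methoxy member, 2.48 Å, is shorter than that bond at the transition state of the 3-pyridyl member, 2.84 Å. Then comes C8-C5, at the other end of the alkyne. C8-C5 at the transition state of the 3-pyridyl member, 2.41 Å, is shorter than that bond at the transition state of the methoxy member, 2.53 Å. Within the methoxy member, C8-C5 and C7-C2 are about equally far along at the transition state of the methoxy member. Within the 3-pyridyl member, C8-C5 at the transition state of the 3-pyridyl member, 2.41 Å, is shorter than C7-C2, 2.84 Å.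

How evenly do the two bonds change? The synchronicity at the transition state of the methoxy member, 0.95, is larger than that at the transition state of the 3-pyridyl member, 0.56. And where does the step end? The reaction energy in electronic energy between the separate, relaxed molecules of the two sides at ωB97M-V/def2-TZVP//B3LYP-D3(BJ)/def2-SVP in the gas phase for the methoxy member, -93.7 kcal/mol, is lower than that for the 3-pyridyl member, -83.6 kcal/mol.

Does the barrier go along with the C8-C5 distance at the transition state?

In this pair the lower barrier in electronic energy above the separated molecules at ωB97M-V/def2-TZVP//B3LYP-D3(BJ)/def2-SVP in the gas phase goes with the shorter C8-C5 distance at the transition state.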